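`C[C:1]1([CH2:7][NH2:6])CC1NN`

The bonds in question, C1-H7, C7-H7 and C1-C7, stand between the named atoms of `C[C:1]1([CH2:7][NH2:6])CC1NN>>[NH2+:6]=[CH-:7].C[CH:1]1CC1NN`. The bonds that change in this step: a carbon-hydrogen bond forms, a carbon-carbon bond breaks, a carbon-hydrogen bond breaks and a carbon-nitrogen single bond becomes a double bond; the members of its class, steps that start from one molecule, drawn from two public data sets and recomputed here, share this pattern. The sorting looks at the changing bonds and at which of them share an atom, at nothing beyond in the molecule; the members hold up to 10 non-hydrogen atoms.

The reactant `C[C:1]1([CH2:7][NH2:6])CC1NN` is a cyclopropane. Its ring carbon C1 bears a methyl group and an aminomethyl group, and a neighbouring ring carbon bears a hydrazinyl group. C1 is a quaternary carbon with no hydrogen of its own. C7, the carbon of the aminomethyl group, is a methylene carbon with H7 as one of its two hydrogens, and it is joined to N6, a primary amine nitrogen carrying two hydrogens. One molecule gives two. C1-C7 breaks, and this detaches the aminomethyl carbon from the ring. C7-H7 breaks, C1-H7 forms, and C7-N6 rises to a double bond. At the saddle point C1, C7 and H7 form a ring of three atoms, and N6 lies outside it. In the product `[CH-:7]=[NH2+:6]`, C7 is drawn with one hydrogen and a formal negative charge, and N6 with two hydrogens and a formal positive charge. In the product `C[CH:1]1CC1NN`, C1 bears the former H7 beside its methyl group.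

The two barriers told here count from the minimum at the reactant end of the path; in this class one molecule passes through the saddle point; all at B3LYP-D3(BJ)/def2-SVP in the gas phase, the geometries and harmonic frequencies too. At absolute zero the vibrations still hold energy, the zero-point energy; its change up to the saddle point corrects the electronic barrier. For this step the calculation gives 73.9 kcal/mol in electronic energy and 69.4 kcal/mol with zero-point energy: its correction is -4.5 kcal/mol. The class is counted over 89 steps: their median correction is -5.0 kcal/mol, and four in five of them fall between -5.6 kcal/mol and -4.2 kcal/mol; the step told here lies inside that range. An estimate for a further step of the class: its electronic barrier with 5.0 kcal/mol taken off, give or take 0.8 kcal/mol; at least four counted steps in five bear that out. Checked on this step itself: 68.9 kcal/mol from the rule, 69.4 kcal/mol from the calculation, a distance of 0.5 kcal/mol, inside the margin. This step's electronic barrier is better taken from ωB97M-V/def2-TZVP, which on the same geometries gives 81.5 kcal/mol.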